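Start with the frontier orbital energies of the two molecules in `C[C:4]#[N+:7][N-:2]c1ccc([N+](=O)[O-])cc1.[CH2:5]=[O:3]>>C[C:4]1=[N:7][N:2](c2ccc([N+](=O)[O-])cc2)[CH2:5][O:3]1`. Partner A is `C[C:4]#[N+:7][N-:2]c1ccc([N+](=O)[O-])cc1`, which bears N2, C4 and N7, and partner B is `[CH2:5]=[O:3]`, which bears O3 and C5. For partner A the calculation places the HOMO of partner A at -5.9 eV at B3LYP-D3(BJ)/def2-SVP and the LUMO of partner A at -2.1 eV at B3LYP-D3(BJ)/def2-SVP. Partner B has the HOMO of partner B at -7.4 eV at B3LYP-D3(BJ)/def2-SVP and the LUMO of partner B at -1.3 eV at B3LYP-D3(BJ)/def2-SVP. Which filled orbital lies closer to which empty one? The gap from the HOMO of partner B to the LUMO of partner A at B3LYP-D3(BJ)/def2-SVP, 5.3 eV, is larger than the gap from the HOMO of partner A to the LUMO of partner B at B3LYP-D3(BJ)/def2-SVP, 4.6 eV.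

As drawn, from left to right, this step is a 1,3-dipolar cycloaddition of a nitrile imine to a carbonyl group.

Now read the structures the way you would at the hood. In partner A, C4 carries a methyl group and is triply bonded to N7, which bears the formal positive charge. N2 bears the formal negative charge and carries a benzene ring with a nitro group in the para position. In partner B, C5 and O3 share a double bond, and C5 has two hydrogens. The product `C[C:4]1=[N:7][N:2](c2ccc([N+](=O)[O-])cc2)[CH2:5][O:3]1` holds a five-membered ring. To get there, C4-O3 forms and N2-C5 forms. C4-N7 is drawn triple on the left and double on the right, and O3-C5 drops to a single bond.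

That leaves plain questions. How long are the new bonds at the transition state, how far has each come, and where does that point lie between the two ends? The optimised structure has lengths of 2.13 Å for C4-O3 and 2.17 Å for N2-C5 at the transition state. The finished ring has a C4-O3 distance of 1.37 Å at the product end of the path and an N2-C5 distance of 1.46 Å.

For a measure of progress, the bond orders are of Wiberg's kind, in the IAO basis and the charges are IAO charges, at B3LYP-D3(BJ)/def2-SVP. The bond order of N2-C5 at the transition state, 0.30, is larger than that of C4-O3, 0.20. The old multiple bonds stand at a C4-N7 bond order of 2.22 at the transition state and an O3-C5 bond order of 1.65. C4-O3 stands at 19% of its change in bond order, and N2-C5 stands at 28% of its change in bond order. The two forming bonds have made 23% of their change in bond order on average. Here the transition state is early, and the path runs in one stage.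

Which partner hands over electrons on the way there? Partner A has given up 0.14 e of charge at the transition state, and partner B has taken up 0.14 e of charge at the transition state.

How high is the climb, then? The level is ωB97M-V/def2-TZVP//B3LYP-D3(BJ)/def2-SVP in the gas phase, the energies are given in free energy (harmonic, 1 M) and a barrier is counted from the separated molecules, unless something else is named. For this step the computed result is a barrier of 11.1 kcal/mol in free energy (harmonic, 1 M) above the separated molecules at ωB97M-V/def2-TZVP//B3LYP-D3(BJ)/def2-SVP in the gas phase. And where does the step end? It closes with a reaction energy that comes to -44.9 kcal/mol in free energy (harmonic, 1 M) between the separate, relaxed molecules of the two sides at ωB97M-V/def2-TZVP//B3LYP-D3(BJ)/def2-SVP in the gas phase.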